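`C[C:5]1=[C:9](c2cccc([N+](=O)[O-])c2)[CH2:6][O:2][S@:1](=O)[CH2:7]1`

Start with the bonds, all of you: two bonds have to break here, C7-S1 and C6-O2, and you can read them off the reaction as drawn: `C[C:5]1=[C:9](c2cccc([N+](=O)[O-])c2)[CH2:6][O:2][S@:1](=O)[CH2:7]1>>C[C:5]([C:9](c1cccc([N+](=O)[O-])c1)=[CH2:6])=[CH2:7].O=[S:1]=[O:2]`. As drawn, from left to right, this step is a retro-hetero-Diels-Alder loss of sulfur dioxide from a sultine to a diene.

Now walk round the ring of the reactant with me. S1 is bonded to O2 and to C7, and it also carries a second oxygen, the one without a label. O2 is bonded to the methylene carbon C6, and C6 is bonded to C9. C9 is double-bonded to C5, and C5 is bonded to the methylene carbon C7, which brings you back to S1. That makes a six-membered ring. C5 carries the methyl group and C9 carries the nitrophenyl ring.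

Next, look at the right-hand side of the reaction. C7-C5 rises to a double bond. C9-C6 rises to a double bond. C5-C9 drops to a single bond, and it is the link between the two double bonds of the diene. O2-S1 rises to a double bond, and S1 leaves with both of its oxygens as sulfur dioxide. The methyl group stays on C5 and the nitrophenyl ring stays on C9.

Now the terms for the numbers to come. Barriers are counted from the minimum at the reactant end of the path; unless something else is named they are given in electronic energy, in the gas phase, at B3LYP-D3(BJ)/def2-SVP. Also, the bond orders are of Wiberg's kind, in the IAO basis.

So, where on the path does the transition state sit? The transition state comes at 40% of the stretch of the path in which the bonds change. The reacting atoms there form a ring of six atoms, and the shape is endo. Keep your eye on C7 and S1, and on C6 and O2, at that point: 40% into the stretch of the path in which the bonds change, the electronic energy at B3LYP-D3(BJ)/def2-SVP in the gas phase stands at 15.5 kcal/mol above the minimum at the reactant end of the path; C7-S1 is 2.22 Å long (bond order 0.45), C6-O2 is 2.00 Å long (0.38).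

How high is that climb, then? The reactant has to get over a 15.5 kcal/mol barrier in electronic energy above the minimum at the reactant end of the path at B3LYP-D3(BJ)/def2-SVP in the gas phase. Beside it stands a 20.1 kcal/mol barrier in electronic energy above the minimum at the reactant end of the path at ωB97M-V/def2-TZVP//B3LYP-D3(BJ)/def2-SVP in the gas phase.

And how far have the bond changes come at that saddle point? Judged by how far the bond changes have come at the transition state, 53% on average (under 40% early, over 60% late), the transition state is central; the per cent of the stretch says where it lies on the way, which is another measure. The path has a single stage.

What do C7-S1 and C6-O2 look like further along the path? 74% into the stretch of the path in which the bonds change, the electronic energy at B3LYP-D3(BJ)/def2-SVP in the gas phase stands at 10.1 kcal/mol above the minimum at the reactant end of the path; C7-S1 is 2.51 Å long (bond order 0.19), C6-O2 is 2.40 Å long (0.10). At 74% of that stretch the path is not yet at its end: the energy there lies 4.7 kcal/mol above the minimum at the product end of the path. The calculation gives a reaction energy in electronic energy between the minima at the two ends of the path at B3LYP-D3(BJ)/def2-SVP in the gas phase that comes to 5.4 kcal/mol.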